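`C[C:1]1=[C:8](c2cccc(Cl)c2)[C@H:9]2CC[C@@H:7]1[C:4]2=[O:5]`

C9-C4 and C7-C4 are the two bonds that have to break in `C[C:1]1=[C:8](c2cccc(Cl)c2)[C@H:9]2CC[C@@H:7]1[C:4]2=[O:5]>>C[C:1]1=[CH:7]CC[CH:9]=[C:8]1c1cccc(Cl)c1.[C-:4]#[O+:5]`, and they share the carbonyl carbon C4. As drawn, from left to right, this step is a cheletropic loss of carbon monoxide from a cyclic ketone to a diene.

The reactant `C[C:1]1=[C:8](c2cccc(Cl)c2)[C@H:9]2CC[C@@H:7]1[C:4]2=[O:5]` is a bridged bicycle with seven ring carbons. Its six-membered ring runs through C1, C8, C9, two methylene groups and C7. C4 spans that ring as a one-carbon bridge between C7 and C9 and carries O5 as its carbonyl oxygen. C7 and C9 are the bridgeheads: each bears one hydrogen, and each is a stereocentre. C1 and C8 share the ring double bond, on the side of the ring opposite the methylene pair. C1 bears a methyl group. C8 bears a phenyl ring with chlorine meta to the point of attachment. No bond forms here between atoms that start apart; every other change is a change of order between atoms already bonded.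

With C9-C4 and C7-C4 broken, C4 leaves with O5 as carbon monoxide, `[C-:4]#[O+:5]`. C4-O5, drawn as a double bond in the ketone, is drawn as a triple bond there, with a formal minus charge on C4 and a formal plus charge on O5. In the ring, C9-C8 rises to a double bond, C1-C7 rises to a double bond, and C8-C1 drops to a single bond. What remains is the diene `C[C:1]1=[CH:7]CC[CH:9]=[C:8]1c1cccc(Cl)c1`, a six-membered ring whose two double bonds are joined through C8-C1, with the methyl group on C1, the chlorophenyl group on C8, and one hydrogen each on C7 and C9.

Gas phase, electronic energies, barriers from the reactant at its lowest located minimum; the geometries come from B3LYP-D3(BJ)/def2-SVP. +2.9 kcal/mol: by so much this step's barrier moves from B3LYP-D3(BJ)/def2-SVP, 36.5 kcal/mol, to ωB97M-V/def2-TZVP, 39.4 kcal/mol. The 378 steps of its class computed alike show +2.5 kcal/mol in the median for that change, eight of ten between +1.2 kcal/mol and +3.4 kcal/mol: this step lies inside that span. The barrier at B3LYP-D3(BJ)/def2-SVP with the class's median added came within 1.3 kcal/mol of the barrier at ωB97M-V/def2-TZVP in eight of ten or more of these steps: allow for as much on a next step of the class. For this step the sum is 39.0 kcal/mol and the barrier at ωB97M-V/def2-TZVP 39.4 kcal/mol: 0.4 kcal/mol apart, within the allowance.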